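By what path does `C[O:6]/[C:7](O)=[N:9]\[C:4]#N>>C[O:6][C:4]#N.O[C:7]#[N:9]` turn one molecule into two, and how high is its barrier?

C7 carries the methoxy oxygen O6 and a hydroxyl group, and a double bond joins it to N9. N9 in turn carries the cyano group, whose carbon is C4. Comparing the two sides of the reaction, O6-C4 forms, while N9-C4 and C7-O6 break. The methyl group stays on O6, so the methoxy unit moves from C7 to C4. The hydroxyl group stays on C7, and C7 and N9 stay joined, drawn with a triple bond on the product side. The reacting atoms C7, O6, C4 and N9 form a ring of four atoms in the transition state.

From these structures the forecaster reasoned that the lone pairs of nitrogen and oxygen would have to bend toward a linear, triply bonded carbon. The new triple bond at C7 was thought to form only once the ring had largely collapsed. It expected a barrier above what a polar addition or a simple proton shift would need. The forecaster expected the loosening of C7-O6 and the closing of O6-C4 to run hand in hand, since the oxygen would move as a unit. With making and breaking balanced, the transition state should sit near the middle of the path. The forecaster assumed that such a transfer would have no intermediate plateau, so the path should run in a single stage through one saddle.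

Now to the calculation. The level is B3LYP-D3(BJ)/def2-SVP in the gas phase and the energies are given in electronic energy, unless something else is named; a barrier is counted from the minimum at the reactant end of the path. By bond order is meant the Wiberg bond order in the IAO basis, by charge the IAO charge.

For the three bonds around O6 and C4, 23% into the stretch of the path in which the bonds change, the electronic energy at B3LYP-D3(BJ)/def2-SVP in the gas phase stands at 66.9 kcal/mol above the minimum at the reactant end of the path; O6-C4 is 1.85 Å long (bond order 0.20), N9-C4 is 1.41 Å long (1.05), C7-O6 is 1.54 Å long (0.83).

Where does the transition state lie? The transition state comes at 53% of the stretch of the path in which the bonds change. The blind forecast that the transition state would be central holds: judged by how far the bond changes have come, the transition state is central.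

How high does the path reach there? The path carries a barrier of 97.1 kcal/mol in electronic energy above the minimum at the reactant end of the path at B3LYP-D3(BJ)/def2-SVP in the gas phase. Beside it stands a barrier of 97.2 kcal/mol in electronic energy above the minimum at the reactant end of the path at ωB97M-V/def2-TZVP//B3LYP-D3(BJ)/def2-SVP in the gas phase. On the height of that saddle, the blind forecast of 48.0 kcal/mol for the barrier in electronic energy above the minimum at the reactant end of the path at B3LYP-D3(BJ)/def2-SVP in the gas phase lies 49.1 kcal/mol under the calculated value.

At what point does each bond change reach its midpoint? C7-O6 reaches half of its change at 43% of the stretch of the path in which the bonds change; O6-C4 reaches half of its change at 47% of that stretch; N9-C4 reaches half of its change at 58% of that stretch. At the transition state, N9-C4 is less advanced than C7-O6. Regarding the sequence of O6-C4 and C7-O6, the blind forecast that the two bonds would change together along the path is left without a verdict here.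

Turning to N9-C4 and C7-O6 once more, 75% into the stretch of the path in which the bonds change, the electronic energy at B3LYP-D3(BJ)/def2-SVP in the gas phase stands at 83.3 kcal/mol above the minimum at the reactant end of the path; O6-C4 is 1.38 Å long (bond order 0.97), N9-C4 is 1.83 Å long (0.33), C7-O6 is 2.08 Å long (0.11).

The point at 75% of that stretch is not the path's end: its energy stands 47.8 kcal/mol above the minimum at the product end of the path. The step has a reaction energy in electronic energy between the minima at the two ends of the path at B3LYP-D3(BJ)/def2-SVP in the gas phase that comes to 35.5 kcal/mol.

The blind forecast that the path would run in one stage holds: the path has a single stage.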